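We begin with the ring of atoms in which the bonds change, and for that we write the step on the board: `C/[CH:5]=[CH:1]/[CH2:7][O:6]/[CH:2]=[CH:3]\c1ccc(F)cc1>>C[C@@H:5]([CH:1]=[CH2:7])[C@H:3](c1ccc(F)cc1)[CH:2]=[O:6]`. On the left, C3, C2, O6, C7, C1 and C5 stand in one open chain, with the fluorophenyl group on C3 and the methyl group on C5. At the saddle point these six reacting atoms form a ring, and that ring is a chair. C3-C5 forms and O6-C7 breaks in the same step. Around the ring, C2-O6 rises to a double bond and C7-C1 rises to a double bond. C3-C2 drops to a single bond, and C1-C5 drops to a single bond.

The step drawn here, read from left to right, is a Claisen-type [3,3]-sigmatropic rearrangement of an allyl vinyl or allyl aryl ether, sulfide or amine.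

Two things stay open on the board. How high is the barrier for this step? And how far does that number differ from one level to the next?

The saddle point and the minima on both sides are optimised at B3LYP-D3(BJ)/def2-SVP, and each other level we take up is a single point on those geometries. Here the level is B3LYP-D3(BJ)/def2-SVP in the gas phase, energies are told in electronic energy and a barrier is measured from the reactant at its lowest located minimum, save where something else is named. Our starting number for the climb is a barrier that comes to 23.4 kcal/mol above the reactant at its lowest located minimum, in electronic energy at B3LYP-D3(BJ)/def2-SVP in the gas phase. Across the whole step we have a reaction energy that comes to -10.0 kcal/mol between the reactant and the product, each at its lowest located minimum, in electronic energy at B3LYP-D3(BJ)/def2-SVP in the gas phase.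

Now we change the basis set. Our first single point brings a barrier that comes to 21.9 kcal/mol above the reactant at its lowest located minimum, in electronic energy at B3LYP-D3(BJ)/6-31G(d)//B3LYP-D3(BJ)/def2-SVP in the gas phase, and beside it we write a reaction energy that comes to -11.0 kcal/mol between the reactant and the product, each at its lowest located minimum, in electronic energy at B3LYP-D3(BJ)/6-31G(d)//B3LYP-D3(BJ)/def2-SVP in the gas phase. What is the shift? Set against B3LYP-D3(BJ)/def2-SVP, B3LYP-D3(BJ)/6-31G(d)//B3LYP-D3(BJ)/def2-SVP lowers the barrier, counted from the reactant at its lowest located minimum, by 1.5 kcal/mol; both barriers are in electronic energy in the gas phase.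

Another basis set comes next on the board, with a barrier that comes to 22.6 kcal/mol above the reactant at its lowest located minimum, in electronic energy at B3LYP-D3(BJ)/def2-TZVP//B3LYP-D3(BJ)/def2-SVP in the gas phase and a reaction energy that comes to -10.1 kcal/mol between the reactant and the product, each at its lowest located minimum, in electronic energy at B3LYP-D3(BJ)/def2-TZVP//B3LYP-D3(BJ)/def2-SVP in the gas phase. And the shift here? Set against B3LYP-D3(BJ)/def2-SVP, B3LYP-D3(BJ)/def2-TZVP//B3LYP-D3(BJ)/def2-SVP moves the barrier, counted from the reactant at its lowest located minimum, by 0.8 kcal/mol: the two values count as about the same; both barriers are in electronic energy in the gas phase.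

The next line holds a barrier that comes to 29.2 kcal/mol above the reactant at its lowest located minimum, in electronic energy at B3LYP/6-31G(d)//B3LYP-D3(BJ)/def2-SVP in the gas phase, alongside a reaction energy that comes to -6.2 kcal/mol between the reactant and the product, each at its lowest located minimum, in electronic energy at B3LYP/6-31G(d)//B3LYP-D3(BJ)/def2-SVP in the gas phase. How large is the shift this time? Set against B3LYP-D3(BJ)/def2-SVP, B3LYP/6-31G(d)//B3LYP-D3(BJ)/def2-SVP raises the barrier, counted from the reactant at its lowest located minimum, by 5.8 kcal/mol; both barriers are in electronic energy in the gas phase.

We turn to another functional, and the calculation returns a barrier that comes to 26.6 kcal/mol above the reactant at its lowest located minimum, in electronic energy at PBE0-D3(BJ)/def2-TZVP//B3LYP-D3(BJ)/def2-SVP in the gas phase, with a reaction energy that comes to -10.8 kcal/mol between the reactant and the product, each at its lowest located minimum, in electronic energy at PBE0-D3(BJ)/def2-TZVP//B3LYP-D3(BJ)/def2-SVP in the gas phase. Where does that leave the shift? Set against B3LYP-D3(BJ)/def2-SVP, PBE0-D3(BJ)/def2-TZVP//B3LYP-D3(BJ)/def2-SVP raises the barrier, counted from the reactant at its lowest located minimum, by 3.2 kcal/mol; both barriers are in electronic energy in the gas phase.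

The final line on the board carries a barrier that comes to 30.1 kcal/mol above the reactant at its lowest located minimum, in electronic energy at ωB97M-V/def2-TZVP//B3LYP-D3(BJ)/def2-SVP in the gas phase, and next to it stands a reaction energy that comes to -13.7 kcal/mol between the reactant and the product, each at its lowest located minimum, in electronic energy at ωB97M-V/def2-TZVP//B3LYP-D3(BJ)/def2-SVP in the gas phase. One shift remains to write down. Set against B3LYP-D3(BJ)/def2-SVP, ωB97M-V/def2-TZVP//B3LYP-D3(BJ)/def2-SVP raises the barrier, counted from the reactant at its lowest located minimum, by 6.7 kcal/mol; both barriers are in electronic energy in the gas phase.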